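`Fc1c(F)c(F)c([C:3]#[N+:5][S-:2])c(F)c1F.C[C:9]#[C:8]Br>>C[c:9]1[s:2][n:5][c:3](-c2c(F)c(F)c(F)c(F)c2F)[c:8]1Br`

`Fc1c(F)c(F)c([C:3]#[N+:5][S-:2])c(F)c1F.C[C:9]#[C:8]C(F)(F)F>>C[c:9]1[s:2][n:5][c:3](-c2c(F)c(F)c(F)c(F)c2F)[c:8]1C(F)(F)F`

One class holds both reactions shown: taken from left to right as drawn, either one is a 1,3-dipolar cycloaddition of a nitrile sulfide to an alkyne.

The bromo member and the trifluoromethyl member have the same nitrile sulfide on the left-hand side. In this molecule a pentafluorophenyl ring stands on C3, C3 is triply bonded to N5, and N5 is bonded to S2; N5 carries a positive formal charge and S2 a negative one. Beside it stands an alkyne with the triple bond C8-C9 and a methyl group on C9. The right-hand side of each reaction is one neutral molecule with a five-membered ring. The atoms of that ring, in order, are S2, N5, C3, C8 and C9. In both reactions two bonds are new on the right-hand side: C3-C8 and S2-C9. No bond is gone from the drawing: C3-N5 and C8-C9, each a triple bond on the left-hand side, are double bonds of the ring on the right-hand side. The one group that is changed stands on C8: a bromine atom in the bromo member, a trifluoromethyl group in the trifluoromethyl member. On the left-hand side this group sits on an alkyne carbon, directly on an atom whose bonds change. On the right-hand side it sits on the same atom, now a ring carbon bonded to C3 and C9.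

The structures of reactants and products were optimised once, at B3LYP-D3(BJ)/def2-SVP, and both levels use them; a reaction energy is, for both members, the difference between the separate, relaxed molecules of the two sides, left-hand side subtracted from right-hand side; the four reaction energies are electronic energies, computed for the gas phase; lower means further towards the negative; at 1.0 kcal/mol or less apart, two reaction energies are too close to call. At B3LYP-D3(BJ)/def2-SVP, -83.5 kcal/mol is computed as the reaction energy of the bromo member, -81.6 kcal/mol as that of the trifluoromethyl member; the difference comes to 1.9 kcal/mol, and the lower value belongs to the bromo member. For the reaction energy at ωB97M-V/def2-TZVP the calculation returns -93.4 kcal/mol for the bromo member and -91.0 kcal/mol for the trifluoromethyl member: a difference of 2.4 kcal/mol, and the bromo member lies lower. The trifluoromethyl member's reaction energy less the bromo member's equals the energy of an exchange on paper, in which the trifluoromethyl member's reaction runs forwards and the bromo member's backwards. From B3LYP-D3(BJ)/def2-SVP to ωB97M-V/def2-TZVP, -9.9 kcal/mol is the shift of the bromo member's reaction energy and -9.4 kcal/mol that of the trifluoromethyl member's; the difference between the two changes by 0.5 kcal/mol, from +1.9 kcal/mol to +2.4 kcal/mol. From 281 reactions of this class 363 pairs were formed and counted: 0.5 kcal/mol is the median size of a difference's change, 6.6 kcal/mol that of a reaction energy's shift; in eight pairs out of ten the change is 1.1 kcal/mol or less; for the 186 pairs that can be ranked at B3LYP-D3(BJ)/def2-SVP, the ranking at ωB97M-V/def2-TZVP is the same in 164, reversed in 6 and too close to call in 16; that count includes this pair. Looking ahead to the next pair of this class, estimate the difference at ωB97M-V/def2-TZVP by the one at B3LYP-D3(BJ)/def2-SVP; eight times out of ten the two lie within 1.1 kcal/mol; the ranking is kept in 164 of 186 ranked pairs; for a single reaction energy the median shift is 6.6 kcal/mol, two times the difference's 0.5 kcal/mol or more; what is measured is the change of level, not the error of either level. Carried over unchanged, this pair's difference would be off by 0.5 kcal/mol, within the 1.1 kcal/mol allowed; the bromo member stays the lower member, at B3LYP-D3(BJ)/def2-SVP and at ωB97M-V/def2-TZVP.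

How often such an estimate holds was counted on some computed cases of the class; for further cases it may hold less often.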